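`O=[C:7]1[CH2:3][C:9](c2cccc(F)c2)=[C:1](Cl)[CH2:4][O:8]1`

Two bonds have to break, C3-C7 and C4-O8, and no bond forms between atoms that were apart; everything else is a change of order along the atoms that stay connected. The whole change as drawn: `O=[C:7]1[CH2:3][C:9](c2cccc(F)c2)=[C:1](Cl)[CH2:4][O:8]1>>O=[C:7]=[O:8].Fc1cccc([C:9](=[CH2:3])[C:1](Cl)=[CH2:4])c1`.

The reactant is `O=C1CC(c2cccc(F)c2)=C(Cl)CO1`, a six-membered ring that holds one oxygen and carries a carbonyl group. With labels it reads `O=[C:7]1[CH2:3][C:9](c2cccc(F)c2)=[C:1](Cl)[CH2:4][O:8]1`. Walking round the ring: C7 is the carbonyl carbon, with its oxygen outside the ring, and it is joined to the ring oxygen O8 and to the methylene carbon C3. C3 is joined to C9. C9 carries a benzene ring with fluorine at the meta position, and it has a double bond to C1. C1 carries chlorine and is joined to the second methylene carbon, C4, which is joined to O8.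

The two breaking bonds cut the ring into a piece of two ring atoms, C7 and O8, and a piece of four ring atoms, C3, C9, C1 and C4. In the four-carbon piece, C3-C9 rises to a double bond and C1-C4 rises to a double bond, while C9-C1 drops to a single bond. In the other piece, O8-C7 rises to a double bond.

Two molecules come out. One is `O=[C:7]=[O:8]`, carbon dioxide, built from C7, O8 and the old carbonyl oxygen. The other is `C=C(Cl)C(=C)c1cccc(F)c1`, a diene, with labels `Fc1cccc([C:9](=[CH2:3])[C:1](Cl)=[CH2:4])c1`. C3 and C4, the two methylene carbons of the ring, are now its two terminal methylene ends. The aryl group stays on C9 and the chlorine stays on C1, so the two groups stand on the neighbouring inner carbons of the diene. The fluorine keeps its meta position on the aryl group.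

A card of this reaction's class is counted over 38 reactions that we have computed ourselves, each with a path that joins its two ends; each is, as drawn, a retro-hetero-Diels-Alder loss of carbon dioxide from a 3,6-dihydro-2-pyranone to a diene; all of them start from a 3,6-dihydro-2-pyranone with groups at positions 4 and 5, and have an aryl or hetaryl group as their varied group. Energies are electronic energies at ωB97M-V/def2-TZVP//B3LYP-D3(BJ)/def2-SVP in the gas phase; a barrier counts from the minimum at the reactant end of the path. The card's median barrier is 44.5 kcal/mol, and eight of ten of its barriers lie between 43.0 kcal/mol and 48.5 kcal/mol. As an estimate for a member left out, the median of the others has a mean absolute error of 1.7 kcal/mol; for 71% of the members it lies within two kcal/mol. Made without this reaction, the estimate is 44.5 kcal/mol. Calculated, the barrier is 45.5 kcal/mol. Against the card's middle eight tenths this barrier lies inside the span. The estimate missed by 1.0 kcal/mol, too low; that is smaller than the card's mean error of 1.7 kcal/mol. At the saddle point, for C3-C7 the card's middle eight tenths run from 1.70 Å to 1.78 Å, the card's estimate is 1.75 Å, the calculated length 1.73 Å; for C4-O8 the card's middle eight tenths run from 2.17 Å to 2.25 Å, the card's estimate is 2.22 Å, the calculated length 2.23 Å. As judged by how far its bonds have changed, the saddle point is central.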